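Start with the reactant, `O=[c:9]1[o:8][c:7](-c2ccc(-c3ccccc3F)cc2)[n:3][s:2]1`, a five-membered ring of C9, O8, C7, N3 and S2. C9 carries the exocyclic carbonyl oxygen and sits between O8 and S2. C7 sits between O8 and N3 and carries the aryl group, a benzene ring whose para position bears a further benzene ring, with fluorine ortho to the link between the rings. N3 links C7 to S2.

The step as drawn is `O=[c:9]1[o:8][c:7](-c2ccc(-c3ccccc3F)cc2)[n:3][s:2]1>>O=[C:9]=[O:8].Fc1ccccc1-c1ccc([C:7]#[N+:3][S-:2])cc1`. The step drawn here, read from left to right, is a loss of carbon dioxide from a 1,3,4-oxathiazol-2-one to a nitrile sulfide.

Which bonds must change? Two bonds break, C7-O8 and S2-C9. C9 and O8 leave as carbon dioxide, in which C9-O8 rises to a double bond. The other product has C7, N3 and S2 in a chain, with C7-N3 drawn as a triple bond, a positive charge on N3 and a negative charge on S2.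

How high is the saddle point between these two sides? The saddle point and the minima on both sides were optimised at B3LYP-D3(BJ)/def2-SVP, and each other level here is a single point on those geometries. The level is B3LYP-D3(BJ)/def2-SVP in the gas phase and the energies are given in electronic energy, unless something else is named; a barrier is counted from the reactant at its lowest located minimum. The step has a 33.7 kcal/mol barrier in electronic energy above the reactant at its lowest located minimum at B3LYP-D3(BJ)/def2-SVP in the gas phase.

What do the single points give for this saddle point? The opening one yields a 33.9 kcal/mol barrier in electronic energy above the reactant at its lowest located minimum at B3LYP/def2-SVP//B3LYP-D3(BJ)/def2-SVP in the gas phase. The next brings a 39.9 kcal/mol barrier in electronic energy above the reactant at its lowest located minimum at PBE0-D3(BJ)/def2-SVP//B3LYP-D3(BJ)/def2-SVP in the gas phase. Changing the basis set with that functional brings a 40.8 kcal/mol barrier in electronic energy above the reactant at its lowest located minimum at PBE0-D3(BJ)/def2-TZVP//B3LYP-D3(BJ)/def2-SVP in the gas phase. The remaining one yields a 40.5 kcal/mol barrier in electronic energy above the reactant at its lowest located minimum at ωB97X-D/def2-SVP//B3LYP-D3(BJ)/def2-SVP in the gas phase.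

And what separates the two sides once the products have relaxed apart? The level of the geometries has a reaction energy in electronic energy between the separate, relaxed molecules of the two sides at B3LYP-D3(BJ)/def2-SVP in the gas phase that comes to 14.4 kcal/mol. The single points, in the same sequence, begin with a reaction energy in electronic energy between the separate, relaxed molecules of the two sides at B3LYP/def2-SVP//B3LYP-D3(BJ)/def2-SVP in the gas phase that comes to 9.6 kcal/mol. Next stands a reaction energy in electronic energy between the separate, relaxed molecules of the two sides at PBE0-D3(BJ)/def2-SVP//B3LYP-D3(BJ)/def2-SVP in the gas phase that comes to 21.4 kcal/mol. Then comes a reaction energy in electronic energy between the separate, relaxed molecules of the two sides at PBE0-D3(BJ)/def2-TZVP//B3LYP-D3(BJ)/def2-SVP in the gas phase that comes to 21.0 kcal/mol. The set closes with a reaction energy in electronic energy between the separate, relaxed molecules of the two sides at ωB97X-D/def2-SVP//B3LYP-D3(BJ)/def2-SVP in the gas phase that comes to 18.6 kcal/mol.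

How far does each barrier lie from the one at the level of the geometries? Taking the levels in the same sequence, going from B3LYP-D3(BJ)/def2-SVP to B3LYP/def2-SVP//B3LYP-D3(BJ)/def2-SVP, in electronic energy in the gas phase, moves the barrier, counted from the reactant at its lowest located minimum, by 0.2 kcal/mol, which counts as about the same. For the next one, going from B3LYP-D3(BJ)/def2-SVP to PBE0-D3(BJ)/def2-SVP//B3LYP-D3(BJ)/def2-SVP, in electronic energy in the gas phase, raises the barrier, counted from the reactant at its lowest located minimum, by 6.1 kcal/mol. With the basis set changed as well, going from B3LYP-D3(BJ)/def2-SVP to PBE0-D3(BJ)/def2-TZVP//B3LYP-D3(BJ)/def2-SVP, in electronic energy in the gas phase, raises the barrier, counted from the reactant at its lowest located minimum, by 7.0 kcal/mol. Finally, going from B3LYP-D3(BJ)/def2-SVP to ωB97X-D/def2-SVP//B3LYP-D3(BJ)/def2-SVP, in electronic energy in the gas phase, raises the barrier, counted from the reactant at its lowest located minimum, by 6.7 kcal/mol.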